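The frontier orbital energies of the two molecules are the place to begin, and the step they enter is drawn as `COC(=O)[C:4](C)=[N+:3]=[N-:8].COC(=O)[C:1]#[N:6]>>COC(=O)[C@@:4]1(C)[N:3]=[N:8][N:6]=[C:1]1C(=O)OC`. As drawn, from left to right, this step is a 1,3-dipolar cycloaddition of a diazo compound to a cyano group. Partner A is `COC(=O)[C:4](C)=[N+:3]=[N-:8]`, which bears N3, C4 and N8, and partner B is `COC(=O)[C:1]#[N:6]`, which bears C1 and N6. Partner A has the HOMO of partner A at -6.4 eV at B3LYP-D3(BJ)/def2-SVP and the LUMO of partner A at -1.8 eV at B3LYP-D3(BJ)/def2-SVP. Partner B has the HOMO of partner B at -8.9 eV at B3LYP-D3(BJ)/def2-SVP and the LUMO of partner B at -2.1 eV at B3LYP-D3(BJ)/def2-SVP. Two pairings of a filled orbital with an empty one are open across the molecules: which has the narrower gap? The gap from the HOMO of partner A to the LUMO of partner B at B3LYP-D3(BJ)/def2-SVP, 4.3 eV, is smaller than the gap from the HOMO of partner B to the LUMO of partner A at B3LYP-D3(BJ)/def2-SVP, 7.1 eV.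

The drawn structures raise the remaining questions. C4 carries a methyl group and an ester group, and C1 carries an ester group, so both carbon atoms that join bear substituents. Two bonds form, C4-C1 and N8-N6, and they close a ring of five atoms in the product: C4, N3, N8, N6 and C1. In that ring C4-N3 drops to a single bond, and C1-N6 is drawn as a double bond in place of the triple bond of the cyano group. Does the path pass through an intermediate? How far has each new bond come at the saddle point, which partner gives electrons, and how high is the climb?

The path has a single stage, and its saddle point has a single imaginary frequency of 475i cm-1. In that motion, of the stretching of the two forming bonds in the imaginary mode, C4-C1 makes up 82%. The optimised saddle point has 1.96 Å for C4-C1 and 2.20 Å for N8-N6 at the transition state. The finished ring has C4-C1 measuring 1.50 Å at the product end of the path and N8-N6 measuring 1.46 Å. To put the progress of each bond on one scale, charges are IAO charges and bond orders are Wiberg bond orders in the IAO basis, at B3LYP-D3(BJ)/def2-SVP. Here the bond order of C4-C1 at the transition state, 0.45, is larger than that of N8-N6, 0.33. The saddle point also has a C4-N3 bond order of 1.12 at the transition state, a C1-N6 bond order of 2.42 and an N3-N8 bond order of 2.35. Then C4-C1 has made 46% of its change in bond order, and N8-N6 has made 31% of its change in bond order. Where on the path does this point lie? On average the two forming bonds stand at 39% of their change in bond order, and this is an early transition state.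

Which partner gives electrons on the way to this point? Partner A has given up 0.21 e of charge at the transition state, and partner B has taken up 0.21 e of charge at the transition state. On partner A the path has C4 with a charge of -0.12 e at the reactant end of the path, then C4 with a charge of 0.00 e at the transition state. On partner B it has N6 with a charge of -0.17 e at the reactant end of the path, then N6 with a charge of -0.26 e at the transition state.

Now the height of the step. What follows is electronic energy with zero-point energy at ωB97M-V/def2-TZVP on geometries from B3LYP-D3(BJ)/def2-SVP in the gas phase, with each barrier counted from the separated molecules, wherever nothing else is named. The calculation places the saddle point at a barrier of 17.7 kcal/mol in electronic energy with zero-point energy above the separated molecules at ωB97M-V/def2-TZVP//B3LYP-D3(BJ)/def2-SVP in the gas phase. What does it cost to bend each partner into shape? The electronic distortion energy of partner B at B3LYP-D3(BJ)/def2-SVP in the gas phase, 12.4 kcal/mol, is smaller than that of partner A, 26.4 kcal/mol. On the level of the geometries, the 26.4 kcal/mol of electronic energy to distort partner A, the 12.4 kcal/mol of electronic energy to distort partner B and the electronic interaction energy of -25.8 kcal/mol between them add up to the barrier of 13.0 kcal/mol in electronic energy above the separated molecules at B3LYP-D3(BJ)/def2-SVP in the gas phase. Where does the step end? The ring closes with a -10.2 kcal/mol reaction energy in electronic energy with zero-point energy between the separate, relaxed molecules of the two sides at ωB97M-V/def2-TZVP//B3LYP-D3(BJ)/def2-SVP in the gas phase.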